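`O=[C:2]1[CH:7]=[C:9](C2OCCO2)[C@@H:4]1Cl`

Chlorine sits on C4 and a dioxolane ring on C9 in the reaction `O=[C:2]1[CH:7]=[C:9](C2OCCO2)[C@@H:4]1Cl>>O=[C:2]=[CH:7]/[C:9](C1OCCO1)=[CH:4]\Cl`. The reactant is a four-membered ring ketone: the carbonyl carbon C2 is bonded to C4 on one side and to C7 on the other, and C7, which bears one hydrogen, is joined by a double bond to C9. C4 bears one hydrogen as well as the chlorine, is a stereocentre, and is joined to C9 by a single bond. The dioxolane is a five-membered ring with two oxygen atoms, attached to C9 through the carbon that lies between those oxygens. It stands on the alkene carbon next to C4, and the chlorine stands on the carbon next to the carbonyl carbon. On the right of the arrow the four-membered ring is gone: a chain runs from the oxygen through C2, C7 and C9 to C4, with a ketene at one end and a chlorine-bearing alkene carbon at the other. One ring bond has to go to turn the ring into that chain, and it is C2-C4, the bond between the carbonyl carbon and the carbon with the chlorine. C2-C4 breaks. C2-C7 rises to a double bond, which gives the ketene; C9-C4 rises to a double bond as well; and C7-C9 drops to a single bond. No new bond forms between atoms that were apart, no atom leaves, and the product is an isomer of the reactant.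

Energies are electronic, at B3LYP-D3(BJ)/def2-SVP; the barrier is counted from the minimum at the reactant end of the path; each number in a solvent rests on single points at the gas-phase geometries and is set against the gas phase; 0.5 kcal/mol or less counts as about the same. For the opening of the four-membered ring, the calculation finds a barrier of 31.9 kcal/mol in the gas phase. C4 keeps its chlorine and C9 keeps its dioxolane ring on both sides of the arrow. The conductor-like model raises the barrier by 1.5 kcal/mol in acetonitrile and raises it by 0.8 kcal/mol in toluene. The carbonyl oxygen stays on C2 in the drawn change, where it ends as the oxygen of the ketene. SMD raises the barrier by 2.0 kcal/mol in acetonitrile and raises it by 1.5 kcal/mol in toluene. C7 keeps its one hydrogen, and C4 keeps its own. The two continuum models part most for toluene: SMD gives a barrier 0.7 kcal/mol higher than the conductor-like model. By charge is meant the IAO charge. The labelled atoms are C2, C7, C9 and C4, the four ring carbons as drawn; at them C2-C4 breaks, C2-C7 and C9-C4 rise to double bonds, and C7-C9 drops to a single bond. The labelled atoms bear 0.21 e more charge, whatever its sign, at the transition state than at the reactant end of the path. Take 100 steps computed alike whose labelled atoms bear over 0.10 e more charge, signs aside, at the transition state: acetonitrile in the conductor-like model lowers the barrier in 64 of them, leaves it about the same in 20 and raises it in 16; this step is among the 16 with the higher barrier; in SMD acetonitrile raises this step's barrier.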